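`C[C:5]1=[CH:8][CH2:7][S:6](=O)(=O)[CH2:9][CH:3]=[C:1]1c1ncco1>>C/[C:5]([CH:8]=[CH2:7])=[C:1](\c1ncco1)[CH:3]=[CH2:9].O=[S:6]=O`

`C[C:5]1=[CH:8][CH2:7][S:6](=O)(=O)[CH2:9][CH:3]=[C:1]1c1ccc(F)cc1>>C/[C:5]([CH:8]=[CH2:7])=[C:1](\c1ccc(F)cc1)[CH:3]=[CH2:9].O=[S:6]=O`

Read from left to right, both reactions drawn here are of one class: each is a cheletropic loss of sulfur dioxide from a 2,7-dihydrothiepine 1,1-dioxide to a hexa-1,3,5-triene whose middle double bond is cis along the chain.

Common to the oxazol-2-yl member and the 4-fluorophenyl member is a seven-membered ring of six carbon atoms and one sulfur atom. S6 carries two oxygen atoms and is bonded to the methylene carbons C7 and C9. C7 is joined to C8, and C8 is double-bonded to C5, which bears a methyl group. C9 is joined to C3, and C3 is double-bonded to C1. A single bond between C1 and C5 closes the ring. In each member two bonds break, C7-S6 and C9-S6, and no bond forms between atoms that were unbonded. C7-C8 rises to a double bond. C5-C1 rises to a double bond. C3-C9 rises to a double bond. C8-C5 drops to a single bond, and C1-C3 drops to a single bond. The one group that is changed stands on C1: an oxazol-2-yl group in the oxazol-2-yl member, a 4-fluorophenyl group in the 4-fluorophenyl member. C1 belongs to neither of the two bonds that break, and C3 and C9 separate it from S6. Each member gives two products. One is an open triene with the carbon chain C7, C8, C5, C1, C3, C9, with the methyl group on C5 and the changed group on C1. The other is sulfur dioxide, made up of S6 and its two oxygen atoms.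

All barriers here come from one level, B3LYP-D3(BJ)/def2-SVP, in the gas phase; two barriers that lie 1.0 kcal/mol or less apart count as too close to call; both members' barriers are counted from the reactant at its lowest located minimum; both kinds of energy rest on the geometries computed at B3LYP-D3(BJ)/def2-SVP, and the harmonic frequencies are computed there too; for the free energies every molecule counts as an ideal gas at 1 atm and 298.15 K.

For the oxazol-2-yl member the barrier in electronic energy is 22.7 kcal/mol, for the 4-fluorophenyl member it is 22.9 kcal/mol, a gap of 0.2 kcal/mol: too close to call.

The oxazol-2-yl member comes to a barrier of 17.1 kcal/mol in free energy, the 4-fluorophenyl member to one of 18.6 kcal/mol; between the two lies a gap of 1.5 kcal/mol, the oxazol-2-yl member being the lower.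

From electronic energy to free energy the oxazol-2-yl member's barrier moves by -5.6 kcal/mol and the 4-fluorophenyl member's by -4.3 kcal/mol; the gap, the 4-fluorophenyl member's barrier less the oxazol-2-yl member's, goes from +0.2 kcal/mol to +1.5 kcal/mol: a move of 1.3 kcal/mol.

Over 128 counted pairs, made of 92 reactions of this class, a single barrier moves by a median of 4.3 kcal/mol, the gap of a pair by a median of 0.4 kcal/mol, signs left aside; eight of ten gaps stay within 0.8 kcal/mol; 67 of the pairs have a gap that is called in electronic energy: in free energy the order is kept in 53 of these, turned round in none and too close to call in 14; this pair is one of those counted.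

As for a further pair of this class, the gap in free energy is usually found within 0.8 kcal/mol of the gap in electronic energy; a single barrier is another matter: its median move, 4.3 kcal/mol, is at least twice the gap's, 0.4 kcal/mol; how true the harmonic treatment is lies outside these numbers.

This pair's own move of the gap, 1.3 kcal/mol, lies beyond the 0.8 kcal/mol that covers eight cases of ten; the order of the two is too close to call in electronic energy and called in free energy, with the oxazol-2-yl member the lower.

How often such an estimate holds was counted on some computed cases of the class; for further cases it may hold less often.

Outside that comparison, on the same geometries, the more reliable ωB97M-V/def2-TZVP gives electronic barriers of 40.0 kcal/mol for the oxazol-2-yl member and 40.0 kcal/mol for the 4-fluorophenyl member.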